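`CCC[C:4](=[C:8]=[O:7])[C:3](C)=[O:2].[CH:1]#[CH:9]>>CCC[c:4]1[c:8](=[O:7])[cH:9][cH:1][o:2][c:3]1C`

`C[C:3](=[O:2])[C:4](c1ccccn1)=[C:8]=[O:7].[CH:1]#[CH:9]>>C[c:3]1[o:2][cH:1][cH:9][c:8](=[O:7])[c:4]1-c1ccccn1`

The two reactions drawn here belong to one class: read from left to right, each is a [4+2] cycloaddition of an alpha-oxoketene with an alkyne to a 4H-pyran-4-one.

Common to both reactions are the alkyne and the reacting atoms. The alkyne is the parent one, with one hydrogen on each of C1 and C9. The other molecule carries a ketene unit, in which C4 is double-bonded to C8 and C8 to O7. C4 also bears an acetyl group, with C3 as its carbonyl carbon and O2 as its oxygen. Two bonds form: O2-C1 and C8-C9. No bond breaks as drawn. In the drawn product, O2-C3 drops to a single bond, C3-C4 rises to a double bond, C4-C8 drops to a single bond and C1-C9 drops to a double bond. The one group that is changed stands on C4: a propyl chain in the propyl member, and a pyridine ring joined through the carbon next to its nitrogen in the 2-pyridyl member. C4 forms no new bond; it stands next to C8, which does. Each product has a six-membered ring with one oxygen in it. That ring runs through O2, C3, C4, C8, C9 and C1, with O7 as a carbonyl oxygen on C8, a methyl group on C3 and the changed group on C4.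

A gap is called only where it is larger than 1.0 kcal/mol; electronic energy and the gas phase apply to every barrier here; the two barriers have the same kind of zero: the separated molecules; the energies at both levels rest on the geometries optimised at B3LYP-D3(BJ)/def2-SVP.

The propyl member's barrier stands at 18.2 kcal/mol and the 2-pyridyl member's at 20.2 kcal/mol at B3LYP-D3(BJ)/def2-SVP, a gap of 2.0 kcal/mol with the propyl member as the lower.

For the propyl member the barrier at ωB97M-V/def2-TZVP is 25.0 kcal/mol, for the 2-pyridyl member it is 26.4 kcal/mol: the propyl member has the lower barrier, by 1.4 kcal/mol.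

The propyl member's barrier moves by +6.8 kcal/mol from B3LYP-D3(BJ)/def2-SVP to ωB97M-V/def2-TZVP, the 2-pyridyl member's by +6.2 kcal/mol; with its sign, as the 2-pyridyl member's barrier less the propyl member's, the gap reads +2.0 kcal/mol and then +1.4 kcal/mol: a move of 0.6 kcal/mol.

For the 299 pairs counted in this class, which 216 reactions make up, a barrier's move has a median size of 7.6 kcal/mol, a gap's move one of 0.5 kcal/mol, and eight of ten gaps move by no more than 0.9 kcal/mol; the order that is called at B3LYP-D3(BJ)/def2-SVP, in 196 pairs, stands at ωB97M-V/def2-TZVP in 168, is turned round in none and is too close to call in 28; this pair is among those counted.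

Turning to a further pair of the class, the gap at ωB97M-V/def2-TZVP is usually found within 0.9 kcal/mol of the gap at B3LYP-D3(BJ)/def2-SVP; against a gap's 0.5 kcal/mol, a barrier's own median move is 7.6 kcal/mol: twice as much or more; none of these numbers says how accurate either level is.

Here the gap moves by 0.6 kcal/mol, which is within the allowance of 0.9 kcal/mol; and the order stands: the lower barrier is the propyl member's at B3LYP-D3(BJ)/def2-SVP and at ωB97M-V/def2-TZVP.

How often such an estimate holds was counted on some computed cases of the class; for further cases it may hold less often.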